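`F/[CH:8]=[CH:6]/[CH:4]=[CH2:3].O=C1OC(=O)[CH:1]=[CH:5]1`

Look at the ring of atoms in which the bonds change: C3, C4, C6, C8, C1 and C5 make up the ring of six reacting atoms at the saddle point, and the approach here is exo. Where do these atoms come from? Four of them belong to the diene `F/[CH:8]=[CH:6]/[CH:4]=[CH2:3]`, whose C8 bears the fluorine. The other two, C1 and C5, are the ring carbons between the two carbonyl groups of `O=C1OC(=O)[CH:1]=[CH:5]1`.

Now read the changes off the drawings with me. C3-C5 forms, and C8-C1 forms as well. C3-C4 drops to a single bond, C6-C8 drops to a single bond, and C5-C1 drops to a single bond. C4-C6 rises to a double bond. What you get is `O=C1OC(=O)[C@@H:1]2[C@@H:8](F)[CH:6]=[CH:4][CH2:3][C@H:5]12`, a new carbocycle joined to the anhydride ring at C1 and C5.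

You need one convention before any energy is named: unless something else is named, an energy here is an electronic energy at B3LYP-D3(BJ)/def2-SVP in the gas phase, and a barrier is counted from the separated molecules. The saddle point and the minima on both sides were optimised at B3LYP-D3(BJ)/def2-SVP, and every other level is a single point on those geometries.

How high is the barrier, and how much does the answer depend on the level you ask? Here is what you get for this saddle point: on the geometries optimised at B3LYP-D3(BJ)/def2-SVP, the saddle point's and those of the minima on both sides, the barrier in electronic energy above the separated molecules in the gas phase comes to 8.9 kcal/mol at B3LYP-D3(BJ)/def2-SVP, 7.2 kcal/mol at PBE0-D3(BJ)/def2-SVP and 13.1 kcal/mol at ωB97X-D/def2-SVP.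

What about the reaction energy? At the geometry's own level the calculation finds a reaction energy in electronic energy between the separate, relaxed molecules of the two sides at B3LYP-D3(BJ)/def2-SVP in the gas phase that comes to -44.4 kcal/mol. The second level in our list yields a reaction energy in electronic energy between the separate, relaxed molecules of the two sides at PBE0-D3(BJ)/def2-SVP//B3LYP-D3(BJ)/def2-SVP in the gas phase that comes to -54.1 kcal/mol. The third level returns a reaction energy in electronic energy between the separate, relaxed molecules of the two sides at ωB97X-D/def2-SVP//B3LYP-D3(BJ)/def2-SVP in the gas phase that comes to -52.2 kcal/mol.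

Now set each barrier against that of the geometry's own level, in the same order. For the second level, in electronic energy in the gas phase, the change from B3LYP-D3(BJ)/def2-SVP to PBE0-D3(BJ)/def2-SVP//B3LYP-D3(BJ)/def2-SVP lowers the barrier, counted from the separated molecules, by 1.8 kcal/mol. For the third level, in electronic energy in the gas phase, the change from B3LYP-D3(BJ)/def2-SVP to ωB97X-D/def2-SVP//B3LYP-D3(BJ)/def2-SVP raises the barrier, counted from the separated molecules, by 4.2 kcal/mol. Outside that comparison, ωB97M-V/def2-TZVP, which benchmarks usually find more accurate, gives this step a barrier of 15.8 kcal/mol and a reaction energy of -46.1 kcal/mol on the same geometries.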